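Which bonds have to be made and broken in `COC(=O)[c:3]1nc[cH:2][n:7][n:6]1.Br[C:1]#[CH:4]>>COC(=O)[c:3]1nc[cH:2][c:1](Br)[cH:4]1.[N:7]#[N:6]`, and what does this step tell me about a further step of its class?

Start with the bonds you asked about: C3-C4 and C2-C1 form, while C3-N6 and N7-C2 break. As drawn, from left to right, this step is a Diels-Alder reaction of a triazine or pyridazine with an alkyne in which dinitrogen leaves in the same kinetic step. From the saddle point the path followed at this level leads down to the aromatic ring and dinitrogen and passes the bicyclic adduct's geometry without stopping at a minimum.

Now take the molecules one at a time. On the left stands `COC(=O)c1nccnn1`, a six-membered triazine ring of three nitrogens and three carbons that carries a methyl ester group. Its partner `C#CBr` is bromoethyne, an alkyne of two carbons. On the right stands `COC(=O)c1cc(Br)ccn1`, a six-membered pyridine ring with one nitrogen, carrying a methyl ester group and a bromine. Beside it stands `N#N`, dinitrogen.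

At the reacting atoms of the triazine, C3 bears the ester group and C2 bears a hydrogen, and these two carbons lie opposite each other in the ring. In the alkyne, C1 bears the bromine, C4 bears a hydrogen, and a triple bond joins the two. N6 and N7 are neighbours in the triazine ring, and on the right they are the two atoms of dinitrogen, joined by a triple bond. In the pyridine ring, C3, C4, C1 and C2 stand in a row.

Electronic energies in the gas phase are used throughout; each reaction energy is taken between the separate, relaxed molecules of the two sides; one set of geometries, optimised at B3LYP-D3(BJ)/def2-SVP, serves both levels. At B3LYP/def2-SVP this step's reaction energy is -108.3 kcal/mol; at B3LYP-D3(BJ)/def2-SVP it is -111.2 kcal/mol: the reaction energy shifts by -2.9 kcal/mol. Among the 156 steps counted for this class, the shift has a median of -3.9 kcal/mol, eight of ten from -5.6 kcal/mol to -2.8 kcal/mol; this step is among those counted and lies inside that span. Given a further step of the class, the reaction energy at B3LYP-D3(BJ)/def2-SVP is estimated as the one at B3LYP/def2-SVP less 3.9 kcal/mol, with a margin of 1.7 kcal/mol (how far that span reaches from its median); such a margin covers the move from one level to the other and says nothing of the error left at the second. This step by the rule: -108.3 kcal/mol less 3.9 kcal/mol comes to -112.2 kcal/mol; the value computed at B3LYP-D3(BJ)/def2-SVP is -111.2 kcal/mol; the two values lie 1.0 kcal/mol apart, inside the margin.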